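Which bonds are made and broken in the step `C[Si](C)(C)C[C:2]#[N+:1][N-:9]/[CH:7]=[N:3]/C>>C[Si](C)(C)C[c:2]1[n:3](C)[cH:7][n:9][n:1]1`, and what does the drawing place at the reacting atoms on each side?

As drawn, from left to right, this step is a ring closure of an N-imidoyl nitrile imine to a 4H-1,2,4-triazole.

C2-N3 is the bond to be made, and it is the one bond that forms. Of the links drawn in the reactant, none is broken outright; what is given up there is multiple bonding. On the reactant side the molecule is an open chain. C2 is joined by a triple bond to N1, which carries the formal positive charge, and N1 is singly bonded to N9, which carries the formal negative charge. N9 is bonded to C7, a carbon with one hydrogen, and C7 is joined by a double bond to N3. C2 carries a methylene group that ends in a trimethylsilyl group, and N3 carries a methyl group. The product is a five-membered ring of three nitrogens and two carbons, with no formal charges as drawn. Written with localised bonds, it shows three further changes: C7-N3 drops to a single bond, N9-C7 rises to a double bond, and C2-N1 drops from a triple to a double bond.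

One set of geometries, optimised at B3LYP-D3(BJ)/def2-SVP, serves both levels; the energies are electronic, in the gas phase; by reaction energy is meant the difference between the reactant and the product, each at its lowest located minimum. This step's reaction energy reads -48.6 kcal/mol at B3LYP/def2-SVP and -49.4 kcal/mol at B3LYP-D3(BJ)/def2-SVP, a shift of -0.8 kcal/mol. In this class, with 65 steps counted, the median shift is -2.8 kcal/mol and eight of ten fall between -3.2 kcal/mol and -1.8 kcal/mol; not among those counted, this step lies over that span. As to a further step of the class, its reaction energy at B3LYP/def2-SVP less 2.8 kcal/mol stands for the one at B3LYP-D3(BJ)/def2-SVP, with a margin of 1.0 kcal/mol, that span's farthest reach from its median; the margin is on the shift between the two levels alone, not on how accurate either level is. On this step: -48.6 kcal/mol less 2.8 kcal/mol gives -51.4 kcal/mol; at B3LYP-D3(BJ)/def2-SVP the calculation gives -49.4 kcal/mol, a gap of 2.0 kcal/mol, outside the margin; the rule aside, only 0.8 kcal/mol separates the value at B3LYP/def2-SVP from the value at B3LYP-D3(BJ)/def2-SVP: the estimate lies further off than that. On the same geometries the more reliable ωB97M-V/def2-TZVP gives this step a reaction energy of -57.2 kcal/mol.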